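`CC(C)(C)/[CH:1]=[CH:5]\[CH2:8][N:3]=[N+:9]=[N-:6]>>CC(C)(C)[C@H:1]([CH:5]=[CH2:8])[N:6]=[N+:9]=[N-:3]`

`c1coc(/[CH:1]=[CH:5]\[CH2:8][N:3]=[N+:9]=[N-:6])c1>>c1coc([C@@H:1]([N:6]=[N+:9]=[N-:3])[CH:5]=[CH2:8])c1`

The two reactions drawn here belong to one class: read from left to right, each is a [3,3]-sigmatropic shift of an allylic azide (Winstein rearrangement).

Swap one group and the tert-butyl member turns into the 2-furyl member: the group on C1, and nothing else in the drawing. Each starting material is a primary allylic azide, built on a three-carbon chain of C1, C5 and C8. The double bond lies between C1 and C5, and the azide, three nitrogens in a row as N3, N9 and N6, hangs from C8 through N3. The tert-butyl member carries a carbon with three methyl groups on C1. The 2-furyl member carries a furan ring there, joined through the ring carbon beside the oxygen. That ring has five atoms.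

The same bonds change in both reactions. N6-C1 forms and N3-C8 breaks. C5-C1 drops to a single bond, and C8-C5 rises to a double bond. The changed group sits directly on C1, an atom that gains a bond, and it stays there throughout. The products are secondary allylic azides. In each, C1 holds a hydrogen, the group, the azide through N6, and a vinyl group made of C5 and C8, with N3 as the free end of the azide. C1 is a stereocentre in each drawn product.

Both kinds of energy rest on the geometries computed at B3LYP-D3(BJ)/def2-SVP, and the harmonic frequencies are computed there too; a barrier means, for both members, the height above the reactant at its lowest located minimum; a gap is called only where it is larger than 1.0 kcal/mol; all barriers here come from one level, B3LYP-D3(BJ)/def2-SVP, in the gas phase; 298.15 K and 1 atm, ideal gas, are the conditions of the free energies. The tert-butyl member comes to a barrier of 24.3 kcal/mol in electronic energy, the 2-furyl member to one of 26.6 kcal/mol; the tert-butyl member's is the lower by 2.3 kcal/mol. In free energy the barrier is 24.2 kcal/mol for the tert-butyl member and 25.9 kcal/mol for the 2-furyl member; the gap is 1.7 kcal/mol, and the lower barrier is the tert-butyl member's. The barriers move by -0.1 kcal/mol for the tert-butyl member and by -0.7 kcal/mol for the 2-furyl member between electronic energy and free energy; the gap between the two, counted as the 2-furyl member's barrier less the tert-butyl member's, changes from +2.3 kcal/mol to +1.7 kcal/mol, by 0.6 kcal/mol. For the 106 pairs counted in this class, which 82 reactions make up, barriers move by 0.1 kcal/mol in the median, gaps by 0.3 kcal/mol, each taken without its sign; in eight of ten pairs the gap moves by 0.6 kcal/mol at most; counted over the 92 pairs whose gap is called in electronic energy: the same order in free energy in 87, the other order in none, too close to call in 5; this pair is one of those counted. Where a further pair of the class comes in, carry the gap over from electronic energy to free energy unchanged and allow 0.6 kcal/mol, which covers eight cases of ten; a barrier by itself moves by 0.1 kcal/mol in the median, no further than a gap (0.3 kcal/mol); none of these numbers says how accurate the harmonic treatment is. Here the gap moves by 0.6 kcal/mol and so lies within the 0.6 kcal/mol that eight of ten keep; and the order stands: the lower barrier is the tert-butyl member's in electronic energy and in free energy.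

How often such an estimate holds was counted on some computed cases of the class; for further cases it may hold less often.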